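The bonds to be made and broken are named by the atom labels of this drawing: `[CH:6]#[N+:1][NH-:7].CC[C:8](C)=[CH2:4]>>CC[C@:8]1(C)[CH:6]=[N:1][NH:7][CH2:4]1`. As drawn, from left to right, this step is a 1,3-dipolar cycloaddition of a nitrile imine to an alkene. Two bonds form, C6-C8 and N7-C4, and no bond breaks outright. The nitrile imine is a chain of three atoms: C6 carries one hydrogen and a triple bond to N1, N1 bears the positive formal charge, and N7 carries one hydrogen and the negative formal charge. In the alkene, C4 is a methylene end double-bonded to C8, and C8 bears a methyl group and an ethyl group. C8-C4 drops to a single bond. C6-N1 is drawn triple in the reactant and double in the product. The product is a ring of five atoms, C8, C6, N1, N7 and C4, with no formal charges. C8 is drawn there as a stereocentre. Nothing was optimised in a solvent model: the gas-phase geometries are kept, and the energy in such a model is computed on them as they are; a barrier is counted from the separated molecules; every barrier here is an electronic energy at B3LYP-D3(BJ)/def2-SVP. For this step a barrier of 8.2 kcal/mol in the gas phase stands beside one of 9.6 kcal/mol in a conductor-like polarizable continuum model of toluene, a shift of +1.4 kcal/mol with the change of medium. Taking the 217 counted steps of the class together, the median of the shifts is +1.2 kcal/mol, and +0.8 kcal/mol to +1.7 kcal/mol is the span of eight in ten; this step, itself counted, lies within that span. As for a further step of this class, the class's rule gives that step's barrier in the conductor-like model of toluene as the one in the gas phase plus 1.2 kcal/mol; the margin on that is 0.5 kcal/mol, the span's greatest distance from the median; the margin tells how well the one medium's barrier can stand in for the other's, nothing on the continuum model's accuracy. Taking this step as the case, 8.2 kcal/mol plus 1.2 kcal/mol is 9.4 kcal/mol; the barrier computed in the conductor-like model of toluene is 9.6 kcal/mol, a distance of 0.2 kcal/mol, inside the margin; with nothing added the gap would be 1.4 kcal/mol.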